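`Fc1ccccc1[C:5]([CH:2]=[CH2:6])=[N+:8]=[N-:3]`

A fluorophenyl group, a vinyl group and a diazo group all sit on one carbon, C5, in the reaction `Fc1ccccc1[C:5]([CH:2]=[CH2:6])=[N+:8]=[N-:3]>>Fc1ccccc1[C:5]1=[CH:2][CH2:6][N:3]=[N:8]1`. As drawn, from left to right, this step is a 1,5-electrocyclisation of a vinyldiazo compound to a 3H-pyrazole. The fluorine stands ortho to C5 on the aryl ring, and that ring keeps all its bonds as drawn on both sides. Within the vinyl group, C2 carries one hydrogen and is joined to C5 by a single bond, while C6 is the methylene end, doubly bonded to C2 and bearing two hydrogens. Within the diazo group, C5 is doubly bonded to N8, and N8 is doubly bonded to the terminal nitrogen N3. As drawn, N8 carries a formal positive charge and N3 a formal negative charge, and the molecule as a whole is neutral. Read along its backbone, the reactant is an open chain of five atoms, C6, C2, C5, N8 and N3, with C5 in the middle and C6 and N3 at its two ends. Reactant and product are isomers, and C2 bears one hydrogen and C6 two on both sides of the arrow. The two chain ends must become bonded: C6-N3 forms. C2-C5 rises to a double bond. C6-C2 and C5-N8 each drop to a single bond. The product `Fc1ccccc1[C:5]1=[CH:2][CH2:6][N:3]=[N:8]1` holds a new five-membered ring of C5, C2, C6, N3 and N8, in which C6 now bears N3 and its two hydrogens, C5 still bears the fluorophenyl group, and neither nitrogen carries a formal charge.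

B3LYP-D3(BJ)/def2-SVP, gas phase, for energies, geometries and harmonic frequencies alike; in this class one molecule passes through the saddle point, and both barriers count from the reactant at its lowest located minimum. Added here is the change in zero-point energy, the energy that a molecule's vibrations keep even at absolute zero. A correction of -0.8 kcal/mol leads from 22.6 kcal/mol in electronic energy to 21.8 kcal/mol with zero-point energy. 57 reactions counted for the class: a median correction of -1.0 kcal/mol, four in five between -1.2 kcal/mol and -0.8 kcal/mol. What to try on a further reaction of the class: take off 1.0 kcal/mol, allow a margin of 0.2 kcal/mol; at least four cases in five stayed inside that. Here: 21.6 kcal/mol with the median correction, 21.8 kcal/mol by the calculation: 0.2 kcal/mol apart, inside the margin.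

How often such an estimate holds was counted on some computed cases of the class; for further cases it may hold less often.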